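One bond has to be made and two broken in `COC[S@@+:5]([CH2-:7])[C:8](C)(C)[CH3:3]>>COC[S:5][CH3:7].C[C:8](C)=[CH2:3]`: H3-C7 forms, H3-C3 and C8-S5 break. The step drawn here, read from left to right, is an alpha',beta elimination of a free sulfonium ylide over five centres, the ylide carbon taking the beta hydrogen, giving an alkene and a sulfide. The starting molecule is a sulfur ylide: S5 carries the formal plus charge and three carbons, and C7, a bare methylene end, carries the formal minus charge. The other two groups on S5 are a methoxymethyl group and a tert-butyl group, attached through C8. C3 is one of the three methyl carbons of that tert-butyl group, and H3 is one of the hydrogens on C3. C3-C8 rises to a double bond, giving isobutene. The sulfur product is methoxymethyl methyl sulfide, neutral at S5, with C7 now a methyl carbon. At the saddle point the reacting atoms form a ring of five atoms: S5, C7, H3, C3 and C8. One level serves throughout, B3LYP-D3(BJ)/def2-SVP, and the energies are electronic; the zero of every barrier is the reactant at its lowest located minimum; the structures are the gas-phase ones throughout, and a solvent model is laid on them in single-point calculations. The barrier of this step is 8.8 kcal/mol in the gas phase, 9.5 kcal/mol in a conductor-like polarizable continuum model of acetonitrile, and the shift is +0.7 kcal/mol. Among the steps counted for the class, 62 in all, the shifts centre on a median of +1.2 kcal/mol, with eight of ten inside +0.3 kcal/mol to +2.2 kcal/mol; this step, itself counted, lies within that span. Should a further step of the class come up, the estimate of the barrier in the conductor-like model of acetonitrile is the value in the gas phase plus 1.2 kcal/mol; the margin that goes with the estimate is 1.0 kcal/mol, the farthest that the span runs from its median; no error of a continuum model is in that margin, only the spread of the shift; at 1.0 kcal/mol the margin is over half of the median's 1.2 kcal/mol: the rule says which way the barrier shifts rather than how far. For the step at hand, 8.8 kcal/mol plus 1.2 kcal/mol gives 10.0 kcal/mol, while the conductor-like model of acetonitrile gives 9.5 kcal/mol; the two lie 0.5 kcal/mol apart, inside the margin; had nothing been added, 0.7 kcal/mol would lie between the two. This step's gas-phase barrier is better taken from ωB97M-V/def2-TZVP, which on the same geometries gives 17.7 kcal/mol.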